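On the board we have `C=C/[CH:9]=[C:5](C(F)F)\[CH:4]=[CH:3]/[CH3:2]>>C=C[CH2:9]/[C:5](C(F)F)=[CH:4]\[CH:3]=[CH2:2]`. Let us read the left side along the chain. C2 is a methyl carbon, and H2 is one of its hydrogens. C3 and C4 share a double bond, and C4 is joined to C5. C5 carries the difluoromethyl group and shares a second double bond with C9, and C9 carries a vinyl group. So C2 and C9 stand at the two ends of a stretch of five carbons.

Now we set the right side against the left. The H2-C2 bond breaks and the H2-C9 bond forms. C2-C3 rises to a double bond, and C4-C5 rises to a double bond. C3-C4 drops to a single bond, and C5-C9 drops to a single bond. On the right, C9 is a methylene carbon between the vinyl group and C5, and C2 is a methylene end. As drawn, from left to right, this step is a [1,5]-sigmatropic hydrogen shift.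

How high is the saddle point of this shift, what energy separates its two ends, and how far do those numbers differ from level to level? We have the saddle point and the minima on both sides optimised at B3LYP-D3(BJ)/def2-SVP in the gas phase, and each other level is a single point on those structures. Unless something else is named, barriers are counted from the reactant at its lowest located minimum and given in electronic energy, in the gas phase, at B3LYP-D3(BJ)/def2-SVP.

For H2 passing from C2 to C9, the calculation gives a barrier of 38.7 kcal/mol in electronic energy above the reactant at its lowest located minimum at B3LYP-D3(BJ)/def2-SVP in the gas phase. Between the two ends of the step lies a 4.4 kcal/mol reaction energy in electronic energy between the reactant and the product, each at its lowest located minimum at B3LYP-D3(BJ)/def2-SVP in the gas phase.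

Next we change the basis set on those same structures. This single point yields a barrier of 40.2 kcal/mol in electronic energy above the reactant at its lowest located minimum at B3LYP-D3(BJ)/6-31G(d)//B3LYP-D3(BJ)/def2-SVP in the gas phase. The two ends are then separated by a 4.9 kcal/mol reaction energy in electronic energy between the reactant and the product, each at its lowest located minimum at B3LYP-D3(BJ)/6-31G(d)//B3LYP-D3(BJ)/def2-SVP in the gas phase. Set against B3LYP-D3(BJ)/def2-SVP, B3LYP-D3(BJ)/6-31G(d)//B3LYP-D3(BJ)/def2-SVP raises the barrier, counted from the reactant at its lowest located minimum, by 1.5 kcal/mol; both barriers are in electronic energy in the gas phase.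

The last single point brings another functional and another basis set, still on the same structures. Here we find a barrier of 42.1 kcal/mol in electronic energy above the reactant at its lowest located minimum at ωB97X-D/def2-TZVP//B3LYP-D3(BJ)/def2-SVP in the gas phase. Between reactant and product stands a 4.2 kcal/mol reaction energy in electronic energy between the reactant and the product, each at its lowest located minimum at ωB97X-D/def2-TZVP//B3LYP-D3(BJ)/def2-SVP in the gas phase. Set against B3LYP-D3(BJ)/def2-SVP, ωB97X-D/def2-TZVP//B3LYP-D3(BJ)/def2-SVP raises the barrier, counted from the reactant at its lowest located minimum, by 3.4 kcal/mol; both barriers are in electronic energy in the gas phase.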